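What could the forecaster see? It had the structures, the list of changing bonds, the level, the medium and the question. What stayed hidden was every number of the calculation.

The step as drawn is `O=S(=O)(c1ccccc1)[CH:7]=[N+:4]=[N-:1].N#CC[C:3]#[CH:9]>>N#CC[C:3]1=[CH:9][C@@H:7](S(=O)(=O)c2ccccc2)[N:4]=[N:1]1`. The step drawn here, read from left to right, is a 1,3-dipolar cycloaddition of a diazo compound to an alkyne. Partner A is `[N-:1]=[N+:4]=[CH:7]S(=O)(=O)c1ccccc1`, which bears N1, N4 and C7, and partner B is `[CH:9]#[C:3]CC#N`, which bears C3 and C9.

The drawing settles some things at once. C7 carries the sulfonyl group and a hydrogen, C3 carries the cyanomethyl group, and C9 is the terminal alkyne carbon. Two bonds form, C7-C9 and N1-C3, and they close a five-membered ring of C3, C9, C7, N4 and N1. C7-N4 drops to a single bond, and C9-C3 drops from a triple to a double bond.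

What lies beyond the drawing has to be reasoned out. The forecaster reasoned that carbon-carbon bonding at the terminal alkyne carbon would lead and that the nitrogen would engage later. It expected N1-C3 to be the longer of the two forming bonds at the saddle point, and it guessed a value for each. The forecaster pictured a bent alkyne and two bonds still unformed at the saddle point, and it expected a central transition state. The forecaster thought the sulfonyl group would slow the dipole somewhat, and it expected the cyanomethyl group to compensate mildly. It guessed a barrier above the complex of the two partners from that balance.

Each of these claims needs its own test. Is there a true saddle point to measure at all? The optimised structure carries a single imaginary frequency of 454i cm-1, and the path runs in one stage. How is that motion shared between the forming bonds? C7-C9 makes up 59% of the stretching of the two forming bonds in the imaginary mode, and N1-C3 makes up 41% of the stretching of the two forming bonds in the imaginary mode.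

Now the distances. What separates the two carbon ends? The saddle-point geometry has C7-C9 measuring 2.21 Å at the transition state. The forecast of 2.20 Å for C7-C9 was 0.01 Å too short, which counts as a hit. And the nitrogen end? The same geometry has N1-C3 measuring 2.36 Å. The forecast of 2.50 Å for N1-C3 was 0.14 Å too long, which counts as a hit. How much stretch remains to be closed? The path finishes with C7-C9 measuring 1.48 Å at the product end of the path and N1-C3 measuring 1.43 Å.

A distance alone leaves open how much bond exists, so a second measure is needed. By bond order is meant the Wiberg bond order in the IAO basis, by charge the IAO charge, at B3LYP-D3(BJ)/def2-SVP. The calculation assigns a bond order of 0.31 for C7-C9 at the transition state and a bond order of 0.23 for N1-C3. The bonds already present in the partners stand at a bond order of 1.31 for C7-N4, a bond order of 2.57 for C9-C3 and a bond order of 2.28 for N1-N4. How far have the new bonds come? C7-C9 has covered 29% of the way to its product bond order, and N1-C3 has covered 21% of the way to its product bond order. The two forming bonds have made 25% of their change in bond order on average. As to the look of the saddle point, the blind forecast that the transition state would be central does not hold: the saddle point is early.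

Energies come next, and their convention has to be fixed beforehand: barriers are counted from the complex of the two partners; unless something else is named they are given in electronic energy, in the gas phase, at ωB97M-V/def2-TZVP//B3LYP-D3(BJ)/def2-SVP. Which pairing of frontier orbitals lies closer? The gap from the HOMO of partner A to the LUMO of partner B at B3LYP-D3(BJ)/def2-SVP, 7.0 eV, is larger than the gap from the HOMO of partner B to the LUMO of partner A at B3LYP-D3(BJ)/def2-SVP, 5.6 eV. Which partner pays for the deformation? The electronic distortion energy of partner A at B3LYP-D3(BJ)/def2-SVP in the gas phase, 19.3 kcal/mol, is larger than that of partner B, 7.8 kcal/mol. What offsets those costs? The 19.3 kcal/mol of electronic energy to distort partner A, the 7.8 kcal/mol of electronic energy to distort partner B and the electronic interaction energy of -18.5 kcal/mol between them add up to the barrier of 8.6 kcal/mol in electronic energy above the separated molecules at B3LYP-D3(BJ)/def2-SVP in the gas phase. What is the balance of the whole step? The computed path has a reaction energy of -52.1 kcal/mol in electronic energy between the minima at the two ends of the path at ωB97M-V/def2-TZVP//B3LYP-D3(BJ)/def2-SVP in the gas phase.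

One question remains, the height that the reasoning set out to estimate. The calculation arrives at a 21.5 kcal/mol barrier in electronic energy above the complex of the two partners at ωB97M-V/def2-TZVP//B3LYP-D3(BJ)/def2-SVP in the gas phase. The blind forecast of 19.0 kcal/mol for the barrier in electronic energy above the complex of the two partners at ωB97M-V/def2-TZVP//B3LYP-D3(BJ)/def2-SVP in the gas phase was 2.5 kcal/mol too low.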